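Let us put the reaction on the board and read it: `Cc1ccc([C:7]([C:5](C)=[C:2](C)[CH3:3])=[O:4])cc1>>Cc1ccc(/[C:7](=[C:5](\C)[C:2](C)=[CH2:3])[OH:4])cc1`. C7 is the carbonyl carbon, double-bonded to O4 and carrying the 4-methylphenyl group. Its neighbour C5 bears a methyl group and is double-bonded to C2, and C2 bears a methyl group as well as C3, the methyl carbon that holds H3. H3-C3 breaks and H3-O4 forms. In the drawn product C3-C2 rises to a double bond, C2-C5 drops to a single bond, C5-C7 rises to a double bond and C7-O4 drops to a single bond. The second reaction, `CC(C)[C:7]([C:5](C)=[C:2](C)[CH3:3])=[O:4]>>CC(C)/[C:7](=[C:5](\C)[C:2](C)=[CH2:3])[OH:4]`, differs from it in one group alone: an isopropyl group on C7. That group stands on C7, next to O4, the atom that gains the bond to H3.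

What would one expect from these structures alone? The forecaster reasoned that the 4-methylphenyl ring would conjugate with the carbonyl in the reactant. It thought that at the transition state the ring would extend the delocalization over the reacting atoms, and that it would accept the polarization of an oxygen taking on enol-like character. The forecaster judged that this stabilization would outweigh the one in the ketone. An isopropyl group was thought to offer only weak stabilization. The forecaster reasoned that the group would act from one atom removed from the hydrogen transfer, and that the gap would stay limited. The forecaster expected the 4-methylphenyl member to have the lower barrier.

For the energies that come now, unless something else is named, an energy here is an electronic energy at ωB97M-V/def2-TZVP on geometries from B3LYP-D3(BJ)/def2-SVP in the gas phase and a barrier is counted from the reactant at its lowest located minimum. The blind forecast that the 4-methylphenyl member would have the lower barrier does not hold: the barrier in electronic energy above the reactant at its lowest located minimum at ωB97M-V/def2-TZVP//B3LYP-D3(BJ)/def2-SVP in the gas phase for the 4-methylphenyl member, 32.7 kcal/mol, is higher than that for the isopropyl member, 29.6 kcal/mol. The blind forecast of 1.5 kcal/mol for the gap by which the 4-methylphenyl member would lie below the other, both barriers taken in electronic energy above the reactant at its lowest located minimum at ωB97M-V/def2-TZVP//B3LYP-D3(BJ)/def2-SVP in the gas phase, came out 4.6 kcal/mol too large. In the calculation, the barrier in electronic energy above the reactant at its lowest located minimum at ωB97M-V/def2-TZVP//B3LYP-D3(BJ)/def2-SVP in the gas phase of the 4-methylphenyl member lies 3.1 kcal/mol above that of the isopropyl member.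

Now we look at the two transition states. By bond order is meant the Wiberg bond order in the IAO basis, at B3LYP-D3(BJ)/def2-SVP. We ask about H3-O4 and then about H3-C3, and we set the two members side by side: the two members are about the same in the H3-O4 distance, the H3-C3 distance, the share of its change in bond order that H3-O4 has made and the share of its change in bond order that H3-C3 has made, all at the transition state. Taking each member alone, at the transition state of the 4-methylphenyl member, H3-C3 and H3-O4 are about equally far along, and at the transition state of the isopropyl member, H3-C3 and H3-O4 are about equally far along. On the place of the saddle point along the path, the transition state is central in both members.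

Where does the step end? The 4-methylphenyl member ends at `C=C(C)/C(C)=C(\O)c1ccc(C)cc1` and the isopropyl member at `C=C(C)/C(C)=C(\O)C(C)C`. For these two products the calculation finds that the reaction energy in electronic energy between the reactant and the product, each at its lowest located minimum at ωB97M-V/def2-TZVP//B3LYP-D3(BJ)/def2-SVP in the gas phase for the isopropyl member, 9.9 kcal/mol, is lower than that for the 4-methylphenyl member, 11.6 kcal/mol. One further pair of barriers goes on the board: the barrier in electronic energy above the reactant at its lowest located minimum at B3LYP-D3(BJ)/def2-SVP in the gas phase for the isopropyl member, 26.1 kcal/mol, is lower than that for the 4-methylphenyl member, 28.4 kcal/mol.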